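Here is the step I am stuck on: `C[C:6](=[C:9](O)O)[CH:1](N)[CH2:2][CH3:4]>>C/[C:6]([CH:9](O)O)=[CH:1]\N.[CH2:4]=[CH2:2]`. Which bonds change, and how high is the barrier?

Good question. Let us start with the drawing and hold the numbers back for a while. C1 carries an amino group and a hydrogen, and it has two carbon neighbours, C2 and C6. C6 carries a methyl group and stands in a double bond to C9. C9 carries two hydroxyl groups. C2 is the methylene carbon of an ethyl chain, C4 is the methyl end of that chain, and one of the hydrogens on C4 will be called H4.

Now compare the two sides. On the right, the former H4 sits on C9, and C2 and C4 have left as a separate molecule of ethylene. The amino group still sits on C1, and C1 is doubly bonded to C6. Reading the changes off the drawing, C9-H4 forms, C4-H4 breaks and C1-C2 breaks. C2-C4 rises to a double bond, C1-C6 rises to a double bond, and C9-C6 drops to a single bond. The reacting atoms H4, C4, C2, C1, C6 and C9 form a ring of six atoms at the transition state.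

What can be said from these structures alone? A forecaster tried exactly that, seeing no number of the calculation, and its reasoning is worth following. The forecaster reasoned that these six atoms would close a cycle and that the step would be an ene reaction run in reverse. It expected a single transition state with no intermediate, and a path that would run in one stage. The forecaster argued that the amino group would conjugate with the new double bond between C1 and C6 and pull the barrier down. It reasoned that cleaving a carbon-carbon single bond and losing ethylene would be costly, mistakenly taking that bond to be unactivated when it is in fact allylic. From these two it guessed a value for the barrier. The forecaster expected C4-H4 to change before C1-C2. It reasoned that the two hydroxyl groups on C9 would attract H4 early, and that C1-C2 would release only once the new double bond began to form. The forecaster judged that the transition state would lie midway between reactant and product.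

Now to the calculation. Barriers are counted from the minimum at the reactant end of the path; unless something else is named they are given in electronic energy, in the gas phase, at B3LYP-D3(BJ)/def2-SVP. By bond order is meant the Wiberg bond order in the IAO basis, by charge the IAO charge.

Let us walk the path from the reactant end. Where does the transition state lie? The transition state comes at 50% of the stretch of the path in which the bonds change. The blind forecast that the transition state would be central holds: judged by how far the bond changes have come, the transition state is central.

Which lengths and bond orders do the three bonds around H4 and C2 have at that point? At 50% of the stretch of the path in which the bonds change the electronic energy at B3LYP-D3(BJ)/def2-SVP in the gas phase is 59.9 kcal/mol above the minimum at the reactant end of the path, with C9-H4 at 1.40 Å (bond order 0.43), C4-H4 at 1.36 Å (0.49), C1-C2 at 2.25 Å (0.37). Set those values against the drawing for yourself, bond by bond.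

Now the height of the climb. The step carries a barrier in electronic energy above the minimum at the reactant end of the path at B3LYP-D3(BJ)/def2-SVP in the gas phase that comes to 59.9 kcal/mol. Right beside it stands a barrier in electronic energy above the minimum at the reactant end of the path at ωB97M-V/def2-TZVP//B3LYP-D3(BJ)/def2-SVP in the gas phase that comes to 67.1 kcal/mol. On the height, the blind forecast of 50.0 kcal/mol for the barrier in electronic energy above the minimum at the reactant end of the path at B3LYP-D3(BJ)/def2-SVP in the gas phase came out 9.9 kcal/mol too low.

Do the bonds change together, or one after the other? Take each bond at the middle of its change. C1-C2 reaches half of its change at 44% of the stretch of the path in which the bonds change. C4-H4 reaches half of its change at 50% of that stretch, and C9-H4 reaches half of its change at 51% of that stretch. As for the sequence, the blind forecast that C4-H4 would change before C1-C2 along the path has the numbers leaning against it: they put C1-C2 ahead, though not by enough on every measure for a firm call. The forecast that the path would run in one stage holds: along the path the bonds change in one stage.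

Now go past the top and look at the same three bonds once more. At 97% of the stretch of the path in which the bonds change the electronic energy at B3LYP-D3(BJ)/def2-SVP in the gas phase is 39.3 kcal/mol above the minimum at the reactant end of the path, with C9-H4 at 1.11 Å (bond order 0.86), C4-H4 at 1.90 Å (0.06), C1-C2 at 2.64 Å (0.05). The point at 97% of that stretch is not the path's end: its energy stands 12.2 kcal/mol above the minimum at the product end of the path. The step as a whole has a 27.1 kcal/mol reaction energy in electronic energy between the minima at the two ends of the path at B3LYP-D3(BJ)/def2-SVP in the gas phase.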